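Two bonds have to be made and none broken in `C=CC[N:6]=[N+:5]=[N-:3].C[C:7]#[C:2]Br>>C=CC[n:6]1[n:5][n:3][c:2](Br)[c:7]1C`: N6-C7 and N3-C2. As drawn, from left to right, this step is a 1,3-dipolar cycloaddition of an azide to an alkyne. The azide is `C=CC[N:6]=[N+:5]=[N-:3]`, an allyl azide with a chain of three nitrogens, N6, N5 and N3, in which N5 carries the formal positive charge and N3 the formal negative charge. N6 is the nitrogen attached to the allyl group, whose methylene carbon links it to a terminal alkene. The alkyne is `C[C:7]#[C:2]Br`, a bromopropyne with C7 and C2 as its triply bonded carbons. C7 carries a methyl group, and C2 carries the bromine atom. The product, `C=CC[n:6]1[n:5][n:3][c:2](Br)[c:7]1C`, contains a new five-membered triazole ring, running N6, N5, N3, C2 and C7, in which the allyl group stands on N6, the methyl group on C7 and the bromine atom on C2. The two barriers are taken from the separated molecules; one level serves throughout, B3LYP-D3(BJ)/def2-SVP in the gas phase, for geometries and harmonic frequencies too; in this class two molecules meet at the saddle point. The energy that vibrations keep at absolute zero, the zero-point energy, differs between starting point and saddle point: that difference is added to the electronic barrier. For this step the calculation gives 15.1 kcal/mol in electronic energy and 15.9 kcal/mol with zero-point energy: its correction is +0.8 kcal/mol. 177 of this class's steps give a median correction of +0.7 kcal/mol; their middle four fifths span +0.5 kcal/mol to +0.9 kcal/mol; the step told here lies inside that range. To estimate a further step of this class, add 0.7 kcal/mol to its electronic barrier and expect to be within 0.2 kcal/mol, as for at least four in five counted steps. The rule's answer for this step is 15.8 kcal/mol, the calculated barrier 15.9 kcal/mol; they part by 0.1 kcal/mol: inside the margin.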